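Two bonds have to be made in `COC[N:1]=[N+:7]=[N-:3].CS(=O)(=O)[C:8]#[N:4]>>COC[n:1]1[n:7][n:3][n:4][c:8]1S(C)(=O)=O`: N1-C8 and N3-N4. N1 is the azide nitrogen that carries the methoxymethyl group and N3 is the terminal nitrogen at the other end of the azide, while C8 is the cyano carbon bearing the methylsulfonyl group and N4 is the cyano nitrogen. No bond has to be broken outright. The central nitrogen N7 stays joined to N1 and N3, C8 stays joined to N4, and the product is a five-membered ring of N1, N7, N3, N4 and C8. N7-N3 and C8-N4 are drawn as multiple bonds in the reactants and stand as ring bonds in the product. As drawn, from left to right, this step is a 1,3-dipolar cycloaddition of an organic azide to a cyano group.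

The saddle point and the minima on both sides were optimised at B3LYP-D3(BJ)/def2-SVP, and each further level discussed is a single point on those geometries. The drawings fix which atoms connect, and they carry no energy. How high is the barrier at the level of the geometry? And how far does that barrier shift at the other levels, one name after another? Energies are given in electronic energy at B3LYP-D3(BJ)/def2-SVP in the gas phase and a barrier is counted from the separated molecules, unless something else is named.

For this saddle point the calculation gives a 5.1 kcal/mol barrier at B3LYP-D3(BJ)/def2-SVP in the gas phase, in electronic energy, above the separated molecules. The step from reactants to product carries a -42.6 kcal/mol reaction energy at B3LYP-D3(BJ)/def2-SVP in the gas phase, in electronic energy, between the separate, relaxed molecules of the two sides.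

The first single point exchanges the basis set alone. It yields a 6.7 kcal/mol barrier at B3LYP-D3(BJ)/6-31G(d)//B3LYP-D3(BJ)/def2-SVP in the gas phase, in electronic energy, above the separated molecules, and the reaction comes out with a -42.1 kcal/mol reaction energy at B3LYP-D3(BJ)/6-31G(d)//B3LYP-D3(BJ)/def2-SVP in the gas phase, in electronic energy, between the separate, relaxed molecules of the two sides. In electronic energy in the gas phase, the change from B3LYP-D3(BJ)/def2-SVP to B3LYP-D3(BJ)/6-31G(d)//B3LYP-D3(BJ)/def2-SVP raises the barrier, counted from the separated molecules, by 1.6 kcal/mol.

The second single point stays with that basis set and takes up another functional. The calculation now arrives at a 9.9 kcal/mol barrier at M06-2X/6-31G(d)//B3LYP-D3(BJ)/def2-SVP in the gas phase, in electronic energy, above the separated molecules, beside a -46.2 kcal/mol reaction energy at M06-2X/6-31G(d)//B3LYP-D3(BJ)/def2-SVP in the gas phase, in electronic energy, between the separate, relaxed molecules of the two sides. In electronic energy in the gas phase, the change from B3LYP-D3(BJ)/def2-SVP to M06-2X/6-31G(d)//B3LYP-D3(BJ)/def2-SVP raises the barrier, counted from the separated molecules, by 4.8 kcal/mol.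

Two further single points differ from the starting level in functional and in basis set alike. The first of them has an 11.6 kcal/mol barrier at ωB97X-D/6-311+G(d,p)//B3LYP-D3(BJ)/def2-SVP in the gas phase, in electronic energy, above the separated molecules, and for the reaction it has a -42.5 kcal/mol reaction energy at ωB97X-D/6-311+G(d,p)//B3LYP-D3(BJ)/def2-SVP in the gas phase, in electronic energy, between the separate, relaxed molecules of the two sides. In electronic energy in the gas phase, the change from B3LYP-D3(BJ)/def2-SVP to ωB97X-D/6-311+G(d,p)//B3LYP-D3(BJ)/def2-SVP raises the barrier, counted from the separated molecules, by 6.5 kcal/mol.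

The last of the series has a 13.8 kcal/mol barrier at ωB97M-V/def2-TZVP//B3LYP-D3(BJ)/def2-SVP in the gas phase, in electronic energy, above the separated molecules, and for the reaction it has a -40.4 kcal/mol reaction energy at ωB97M-V/def2-TZVP//B3LYP-D3(BJ)/def2-SVP in the gas phase, in electronic energy, between the separate, relaxed molecules of the two sides. In electronic energy in the gas phase, the change from B3LYP-D3(BJ)/def2-SVP to ωB97M-V/def2-TZVP//B3LYP-D3(BJ)/def2-SVP raises the barrier, counted from the separated molecules, by 8.7 kcal/mol.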